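A: In `Br[C@@H:1]1[CH:9]=[CH:3][O:5]1>>Br/[CH:1]=[CH:9]\[CH:3]=[O:5]`, O5-C1 breaks, O5-C3 rises to a double bond, C9-C1 rises to a double bond, and C3-C9 drops to a single bond. The ring opens, and the bromine stays on C1. The step drawn here, read from left to right, is a four-electron ring opening of a 2H-oxete.

B: How high is the saddle point on that way, and what exactly do we call the barrier? Which kind of energy do we quote, and from which starting point do we count?

A: We need a convention for that. Energies are given in electronic energy at ωB97M-V/def2-TZVP//B3LYP-D3(BJ)/def2-SVP in the gas phase, unless something else is named, and a barrier is counted from the reactant at its lowest located minimum. On that footing the calculation gives a 35.2 kcal/mol barrier in electronic energy above the reactant at its lowest located minimum at ωB97M-V/def2-TZVP//B3LYP-D3(BJ)/def2-SVP in the gas phase.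

B: That is the bare electronic energy. What happens once the vibrations enter, beginning with the zero-point term?

A: The next kind of energy brings a 33.4 kcal/mol barrier in electronic energy with zero-point energy above the reactant at its lowest located minimum at ωB97M-V/def2-TZVP//B3LYP-D3(BJ)/def2-SVP in the gas phase. Going from electronic energy to electronic energy with zero-point energy at B3LYP-D3(BJ)/def2-SVP in the gas phase lowers the barrier, counted from the reactant at its lowest located minimum, by 1.8 kcal/mol.

B: And the enthalpy? Say what it is before you place it.

A: The enthalpy of activation is the heat that a mole of reactant takes up at constant pressure in reaching the transition state. Here the climb comes out as a 33.5 kcal/mol barrier in enthalpy above the reactant at its lowest located minimum at ωB97M-V/def2-TZVP//B3LYP-D3(BJ)/def2-SVP in the gas phase. Going from electronic energy to enthalpy at B3LYP-D3(BJ)/def2-SVP in the gas phase lowers the barrier, counted from the reactant at its lowest located minimum, by 1.8 kcal/mol.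

B: What does the treatment of the low modes do?

A: The harmonic treatment yields a 33.3 kcal/mol barrier in free energy (harmonic, 1 atm) above the reactant at its lowest located minimum at ωB97M-V/def2-TZVP//B3LYP-D3(BJ)/def2-SVP in the gas phase. Going from electronic energy to free energy (harmonic, 1 atm) at B3LYP-D3(BJ)/def2-SVP in the gas phase lowers the barrier, counted from the reactant at its lowest located minimum, by 1.9 kcal/mol. With the low modes after Grimme, the calculation finds a 33.3 kcal/mol barrier in free energy (low modes after Grimme, 1 atm) above the reactant at its lowest located minimum at ωB97M-V/def2-TZVP//B3LYP-D3(BJ)/def2-SVP in the gas phase.

B: And the standard state?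

A: The molar standard state gives a 33.3 kcal/mol barrier in free energy (harmonic, 1 M) above the reactant at its lowest located minimum at ωB97M-V/def2-TZVP//B3LYP-D3(BJ)/def2-SVP in the gas phase. Its partner with the low modes after Grimme is a 33.3 kcal/mol barrier in free energy (low modes after Grimme, 1 M) above the reactant at its lowest located minimum at ωB97M-V/def2-TZVP//B3LYP-D3(BJ)/def2-SVP in the gas phase.

B: Those all start from the reactant at its lowest located minimum. Which other starting point is there?

A: The path has one of its own, and from there we have a 35.2 kcal/mol barrier in electronic energy above the minimum at the reactant end of the path at ωB97M-V/def2-TZVP//B3LYP-D3(BJ)/def2-SVP in the gas phase.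

B: Where does the step lead?

A: The step has a reaction energy in electronic energy between the minima at the two ends of the path at ωB97M-V/def2-TZVP//B3LYP-D3(BJ)/def2-SVP in the gas phase that comes to -21.2 kcal/mol. It also has a reaction energy in electronic energy between the minima at the two ends of the path at B3LYP-D3(BJ)/def2-SVP in the gas phase that comes to -26.4 kcal/mol.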